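`CC[S+:3]([CH2:5][CH3:9])[CH-:7]c1ccc(F)cc1`

As drawn, the sulfur S3 carries a positive charge and its neighbour C7 a negative one; a para-fluorophenyl ring sits on C7, and one of the two ethyl groups on S3 is the C5 and C9 unit, with C5 bonded to sulfur and H9 on the methyl carbon C9: `CC[S+:3]([CH2:5][CH3:9])[CH-:7]c1ccc(F)cc1>>[CH2:9]=[CH2:5].CC[S:3][CH2:7]c1ccc(F)cc1`.

As drawn, from left to right, this step is an alpha',beta elimination of a free sulfonium ylide over five centres, the ylide carbon taking the beta hydrogen, giving an alkene and a sulfide.

On the left stands one molecule, `CC[S+:3]([CH-:7]c1ccc(F)cc1)[CH2:5][CH3:9]`, neutral overall, with its two opposite formal charges on neighbouring atoms. On the right stand two molecules: `[CH2:9]=[CH2:5]`, the alkene built from C9 and C5, and `CC[S:3][CH2:7]c1ccc(F)cc1`, the sulfide, with no formal charge on S3 or on C7. Two bonds are gone on the product side: C5-S3, which held the ethyl group on sulfur, and H9-C9, which held the hydrogen on the methyl carbon. One bond is new: H9-C7. C7 holds one hydrogen on the left and two on the right, the former H9 being the new one. C9 holds three hydrogens on the left and two on the right. In the drawing, C9-C5 rises to a double bond. S3 is bonded to three carbons on the left and to two on the right.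

For both reaction energies the reactant side's energy is taken off the product side's: a difference between the separate, relaxed molecules of the two sides; throughout this class one molecule becomes two; everything here is at B3LYP-D3(BJ)/def2-SVP in the gas phase, the geometries and harmonic frequencies too; for the free energies every species is an ideal gas at 1 atm and 298.15 K; the entropy term is minus the temperature times the change of entropy, product side less reactant side, a plus sign for entropy lost. This step's reaction energy is -21.0 kcal/mol in electronic energy and -32.4 kcal/mol in free energy: a correction of -11.4 kcal/mol. The entropy term alone comes to -10.2 kcal/mol: two molecules move and turn freely where one did, and what was vibration is now free motion; zero-point energy and thermal enthalpy account for the other -1.2 kcal/mol of the correction. Over all 8,900 computed steps in which one molecule becomes two, whatever their class, none larger than 27 non-hydrogen atoms, the correction has a median of -15.2 kcal/mol, and four in five lie between -17.1 kcal/mol and -13.4 kcal/mol; where no class is known, the rule by the count of molecules serves: take 15.2 kcal/mol off the electronic reaction energy and keep a margin of 1.9 kcal/mol. That margin comes from the steps counted, most of which lose a small molecule, and does not hold for every class: many steps that split a molecule take off about 18 kcal/mol. Counting this class alone, 62 steps give a median correction of -13.0 kcal/mol, four in five between -13.9 kcal/mol and -12.0 kcal/mol; the step told here stands over that range. For a further step of the class: take 13.0 kcal/mol off its electronic reaction energy to obtain the one in free energy; margin 1.0 kcal/mol, which is that range's greatest distance from the median and holds at least four in five of the counted corrections; a margin here is on the correction alone, not on the reaction energy's own accuracy. On this step, by the count of molecules alone, -21.0 kcal/mol less 15.2 kcal/mol gives -36.2 kcal/mol, which lies 3.8 kcal/mol from the computed -32.4 kcal/mol: outside the count's margin of 1.9 kcal/mol. The class's rule yields -21.0 kcal/mol less 13.0 kcal/mol, that is -34.0 kcal/mol, and leaves 1.6 kcal/mol to the computed -32.4 kcal/mol: outside the class's margin of 1.0 kcal/mol; the nearer estimate is the class's.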